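Which bonds change in the step `c1ccc(C/[CH:1]=[CH:4]/[CH2:2][O:3][CH:9]=[CH2:7])cc1>>c1ccc(C[C@H:1]([CH2:7][CH:9]=[O:3])[CH:4]=[CH2:2])cc1`, and what barrier does the calculation give for it?

C7-C1 has to form and O3-C2 has to break. The reactant `[CH2:7]=[CH:9][O:3][CH2:2]/[CH:4]=[CH:1]/Cc1ccccc1` is an allyl vinyl ether, and the reacting atoms lie in one open chain: C7, C9, O3, C2, C4, C1. C7 is the terminal methylene carbon of the vinyl group on oxygen, and C9 is the vinyl carbon bonded to O3. C2 is the methylene carbon on the other side of O3, and it is bonded to C4. C4 and C1 are the two alkene carbons, and C1 bears the benzyl group. The two ends of this chain, C7 and C1, are the atoms that become bonded, and O3-C2, in the middle of the chain, is the bond that is cut.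

The remaining bonds of the chain answer to these two changes. C9-O3 rises to a double bond, and C9 ends as the carbonyl carbon of an aldehyde. C7-C9 drops to a single bond, and C7 ends as a methylene carbon between C9 and C1. C2-C4 rises to a double bond, and C2 ends as the terminal methylene carbon of a vinyl group on C1. C4-C1 drops to a single bond. In the product `[CH2:2]=[CH:4][C@@H:1]([CH2:7][CH:9]=[O:3])Cc1ccccc1`, C1 carries four different groups: a hydrogen, the benzyl group, the vinyl group and the chain that ends in the aldehyde. It is drawn as a stereocentre. The benzyl group and its phenyl ring stand outside the change, and no bond of theirs is touched. This is a Claisen rearrangement, and all of it happens in one step. At the saddle point the reacting atoms C1, C4, C2, O3, C9 and C7 form a ring of six atoms, and its shape is a boat.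

Energies are electronic, at B3LYP-D3(BJ)/def2-SVP; the barrier is counted from the minimum at the reactant end of the path; each number in a solvent rests on single points at the gas-phase geometries and is set against the gas phase; 0.5 kcal/mol or less counts as about the same. The calculation gives a barrier of 31.2 kcal/mol in the gas phase. With the conductor-like model, acetonitrile lowers the barrier by 1.7 kcal/mol; toluene lowers it by 0.9 kcal/mol. With SMD, acetonitrile lowers the barrier by 1.3 kcal/mol; toluene lowers it by 0.6 kcal/mol. The conductor-like model and SMD lie within 0.5 kcal/mol of each other in the barrier, for each solvent. The charges are IAO charges. The labelled atoms are C1, C4, C2, O3, C9 and C7 as drawn: at them C7-C1 forms, O3-C2 breaks, C9-O3 rises to a double bond, C2-C4 rises to a double bond, C7-C9 drops to a single bond and C4-C1 drops to a single bond. Signs aside, the labelled atoms bear 0.17 e more charge at the transition state than at the reactant end of the path. Of every 100 steps computed alike whose labelled atoms bear over 0.10 e more charge, signs aside, at the transition state, acetonitrile in the conductor-like model lowers the barrier in 64, leaves it about the same in 20 and raises it in 16: this step is one of the 64 with the lower barrier; in SMD acetonitrile lowers this step's barrier.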